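In `C[S:4][O:2][C@H:7](C1CC1)[C:9]#[CH:6]>>C[S@:4]([CH:6]=[C:9]=[CH:7]C1CC1)=[O:2]`, C7 carries one hydrogen, a cyclopropyl ring, O2 and the alkyne carbon C9, O2 is bonded to S4, S4 bears a methyl group, and the alkyne ends in C6, which carries one hydrogen. The step drawn here, read from left to right, is a [2,3]-sigmatropic rearrangement of a propargylic sulfenate to an allenyl sulfoxide. The new bond C6-S4 joins the sulfur to the alkyne end, and C7-O2 breaks. At the saddle point the reacting atoms S4, O2, C7, C9 and C6 form a ring of five atoms. In the product, the triple bond C6-C9 has become a double bond, C9-C7 rises to a double bond and O2-S4 rises to a double bond. S4 now bears the methyl group, O2 and C6, and it is drawn as a stereocentre, while C7 is drawn as an allene end. Barriers from the reactant at its lowest located minimum, in electronic energy, in the gas phase, on geometries optimised at B3LYP-D3(BJ)/def2-SVP. Between B3LYP/def2-SVP and B3LYP-D3(BJ)/def2-SVP this step's barrier moves by -0.9 kcal/mol: from 21.3 kcal/mol to 20.4 kcal/mol. Over 138 steps of the class, computed alike, that change has a median of -2.6 kcal/mol; its middle eight tenths run from -3.9 kcal/mol to -0.5 kcal/mol: this step lies inside that span. Take the barrier at B3LYP/def2-SVP of a next step computed alike and add the median of its class; the barrier at B3LYP-D3(BJ)/def2-SVP should lie within 2.1 kcal/mol of that: it held in eight of ten or more of these steps. Before anything is added, this step's two barriers stand 0.9 kcal/mol apart; the sum with the median is 18.7 kcal/mol, 1.7 kcal/mol the distance left: within the allowance; for this one step adding the median widens the miss. None of the 138 steps counted is this step.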